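Before trusting any barrier, a careful reader asks what sits on the reacting atoms in `Br[C:1]#[N+:4][O-:5].COB(OC)[C:6]#[CH:9]>>COB(OC)[c:6]1[c:1](Br)[n:4][o:5][cH:9]1`. On the left, C1 carries a bromine atom and is bonded to N4, which bears the formal positive charge, while O5 on N4 bears the formal negative charge. In the other molecule, C6 carries a boron atom with two methoxy groups, and C9, at the other end of the triple bond, carries a hydrogen atom. As drawn, from left to right, this step is a 1,3-dipolar cycloaddition of a nitrile oxide to an alkyne. Two bonds must form, C1-C6 and O5-C9, and the drawn product has a five-membered ring of C6, C1, N4, O5 and C9.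

The saddle point and the minima on both sides were optimised at B3LYP-D3(BJ)/def2-SVP; every other level is a single point on those geometries. At the saddle point the reacting atoms form a ring of five atoms. What has to be known next? How high is the barrier at the geometry's own level, what does each other level return for this same saddle point, and how large is each difference? Unless the sentence names something else, read every energy as electronic energy at B3LYP-D3(BJ)/def2-SVP in the gas phase and every barrier as measured from the separated molecules.

The two molecules face a 4.9 kcal/mol barrier at B3LYP-D3(BJ)/def2-SVP in the gas phase, in electronic energy, above the separated molecules. A single point with a second basis set returns a 2.4 kcal/mol barrier at B3LYP-D3(BJ)/6-31G(d)//B3LYP-D3(BJ)/def2-SVP in the gas phase, in electronic energy, above the separated molecules. With a third basis set, the calculation brings a 6.8 kcal/mol barrier at B3LYP-D3(BJ)/def2-TZVP//B3LYP-D3(BJ)/def2-SVP in the gas phase, in electronic energy, above the separated molecules. Two further single points vary the functional. The first of them returns a 9.9 kcal/mol barrier at B3LYP/6-31G(d)//B3LYP-D3(BJ)/def2-SVP in the gas phase, in electronic energy, above the separated molecules. The second returns a 5.6 kcal/mol barrier at PBE0-D3(BJ)/def2-SVP//B3LYP-D3(BJ)/def2-SVP in the gas phase, in electronic energy, above the separated molecules.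

And what separates the two ends of the path? The geometry's own level has a reaction energy of -84.4 kcal/mol at B3LYP-D3(BJ)/def2-SVP in the gas phase, in electronic energy, between the separate, relaxed molecules of the two sides. The second basis set brings a reaction energy of -89.8 kcal/mol at B3LYP-D3(BJ)/6-31G(d)//B3LYP-D3(BJ)/def2-SVP in the gas phase, in electronic energy, between the separate, relaxed molecules of the two sides. The third brings a reaction energy of -79.5 kcal/mol at B3LYP-D3(BJ)/def2-TZVP//B3LYP-D3(BJ)/def2-SVP in the gas phase, in electronic energy, between the separate, relaxed molecules of the two sides. The two single points that vary the functional return a reaction energy of -83.0 kcal/mol at B3LYP/6-31G(d)//B3LYP-D3(BJ)/def2-SVP in the gas phase, in electronic energy, between the separate, relaxed molecules of the two sides, and then a reaction energy of -92.3 kcal/mol at PBE0-D3(BJ)/def2-SVP//B3LYP-D3(BJ)/def2-SVP in the gas phase, in electronic energy, between the separate, relaxed molecules of the two sides.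

How large, then, is each difference in the barrier? Take the basis sets in turn. From B3LYP-D3(BJ)/def2-SVP to B3LYP-D3(BJ)/6-31G(d)//B3LYP-D3(BJ)/def2-SVP the barrier, counted from the separated molecules, falls by 2.5 kcal/mol; both barriers are in electronic energy in the gas phase. For the third basis set, from B3LYP-D3(BJ)/def2-SVP to B3LYP-D3(BJ)/def2-TZVP//B3LYP-D3(BJ)/def2-SVP the barrier, counted from the separated molecules, rises by 1.9 kcal/mol; both barriers are in electronic energy in the gas phase. Now the two single points that vary the functional. From B3LYP-D3(BJ)/def2-SVP to B3LYP/6-31G(d)//B3LYP-D3(BJ)/def2-SVP the barrier, counted from the separated molecules, rises by 5.0 kcal/mol; both barriers are in electronic energy in the gas phase. The remaining comparison is this: from B3LYP-D3(BJ)/def2-SVP to PBE0-D3(BJ)/def2-SVP//B3LYP-D3(BJ)/def2-SVP the barrier, counted from the separated molecules, moves by 0.7 kcal/mol: the two values count as about the same; both barriers are in electronic energy in the gas phase.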